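We put the drawing on the board: `CC(=O)C[S:4]C.C[CH:3](C)[Br:9]>>CC(=O)C[S@+:4](C)[CH:3](C)C.[Br-:9]`. The forecaster reasoned that S4 would attack C3 from the side opposite Br9. The step drawn here, read from left to right, is a bimolecular alkylation of a sulfide by an alkyl halide to a sulfonium salt. Partner A is `C[S:4]CC(C)=O`, which bears S4, and partner B is `C[CH:3](C)[Br:9]`, which bears C3 and Br9.

Let us read the drawing slowly. S4 carries a methyl group and a methylene group, and that methylene leads on to a ketone carbonyl. C3 carries two methyl groups and Br9. S4-C3 forms and C3-Br9 breaks. Two neutral molecules stand on the left, and a sulfonium cation and a bromide anion stand on the right.

The forecaster reasoned that the ketone would pull some electron density away from sulfur. It reasoned that sulfur would still be soft, polarizable and well matched to a carbon-bromine electrophile. The forecaster argued that the secondary centre at C3 would push the barrier up, and it reasoned that bromide should leave well. The forecaster inferred a barrier above the complex of the two partners along these lines. For the geometry, the forecaster assumed sulfur-carbon bonds to be long at the saddle point. It reasoned that C3-Br9 would stretch to about the same distance. The forecaster pictured large sulfur and bromine atoms, both partly bonded. A geometry close to symmetric should follow, and the forecaster concluded that the transition state would be central.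

Now we open the calculation and walk along the path with it. The path runs in one stage. What does the bond to bromine look like at the start? The optimised structure has C3-Br9 measuring 2.03 Å at the reactant end of the path.

Next we stop at the saddle point and take the incoming sulfur, where the calculation has S4-C3 measuring 2.65 Å at the transition state. The forecast of 2.50 Å for S4-C3 came out 0.15 Å too short, which counts as a hit. Now we turn to the bond to bromine at that same point, with C3-Br9 measuring 2.74 Å. The forecast of 2.45 Å for C3-Br9 came out 0.29 Å too short. The three reacting atoms there make an angle S4-C3-Br9 of 150° at the transition state. Then comes S4-C3 measuring 1.87 Å at the product end of the path.

Lengths alone leave us wanting a scale, and bond orders and charges come next. Bond orders are Wiberg bond orders in the IAO basis and charges are IAO charges, at B3LYP-D3(BJ)/ma-def2-SVP (with p functions on hydrogen). The saddle point carries S4-C3 with a bond order of 0.29 at the transition state and C3-Br9 with a bond order of 0.33. How far has each bond come? S4-C3 has covered 31% of the way to its product bond order, while C3-Br9 has covered 65% of the way to its product bond order. For the pair, on average the two forming and breaking bonds stand at 48% of their change in bond order. On the look of the saddle point, the blind forecast that the transition state would be central holds: this is a central transition state. Between the two bonds, at the transition state, C3-Br9 is further along than S4-C3.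

Where has the charge gone? We write the atoms in two columns on the board. For sulfur we set S4 with a charge of 0.08 e at the reactant end of the path beside S4 with a charge of 0.24 e at the transition state. The carbon gives C3 with a charge of -0.06 e at the reactant end of the path beside C3 with a charge of 0.11 e at the transition state. The bromine gives Br9 with a charge of -0.19 e at the reactant end of the path beside Br9 with a charge of -0.74 e at the transition state. Over whole molecules, partner A has given up 0.23 e of charge at the transition state, and partner B has taken up 0.23 e of charge at the transition state. On the orbitals of the two molecules, the gap from the HOMO of partner B to the LUMO of partner A at B3LYP-D3(BJ)/ma-def2-SVP (with p functions on hydrogen), 6.5 eV, is larger than the gap from the HOMO of partner A to the LUMO of partner B at B3LYP-D3(BJ)/ma-def2-SVP (with p functions on hydrogen), 5.8 eV.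

We come to the energies now. The level is ωB97M-V/def2-TZVP//B3LYP-D3(BJ)/ma-def2-SVP (with p functions on hydrogen) in a conductor-like polarizable continuum model of acetonitrile and the energies are given in electronic energy, unless something else is named; a barrier is counted from the complex of the two partners; the geometries were optimised in that medium too. What does it cost each partner to take up its shape at the saddle point? Here the electronic distortion energy of partner B at B3LYP-D3(BJ)/ma-def2-SVP (with p functions on hydrogen) in a conductor-like polarizable continuum model of acetonitrile, 22.4 kcal/mol, is larger than that of partner A, 0.1 kcal/mol. Bringing in the contact between them, the 0.1 kcal/mol of electronic energy to distort partner A, the 22.4 kcal/mol of electronic energy to distort partner B and the electronic interaction energy of -9.4 kcal/mol between them add up to the barrier of 13.1 kcal/mol in electronic energy above the separated molecules at B3LYP-D3(BJ)/ma-def2-SVP (with p functions on hydrogen) in a conductor-like polarizable continuum model of acetonitrile.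

For the step as a whole the calculation has a reaction energy of -4.7 kcal/mol in electronic energy between the minima at the two ends of the path at ωB97M-V/def2-TZVP//B3LYP-D3(BJ)/ma-def2-SVP (with p functions on hydrogen) in a conductor-like polarizable continuum model of acetonitrile. The last entry on the board is a barrier in electronic energy above the complex of the two partners at ωB97M-V/def2-TZVP//B3LYP-D3(BJ)/ma-def2-SVP (with p functions on hydrogen) in a conductor-like polarizable continuum model of acetonitrile that comes to 23.1 kcal/mol. The blind forecast of 24.0 kcal/mol for the barrier in electronic energy above the complex of the two partners at ωB97M-V/def2-TZVP//B3LYP-D3(BJ)/ma-def2-SVP (with p functions on hydrogen) in a conductor-like polarizable continuum model of acetonitrile came out 0.9 kcal/mol too high, which counts as a hit.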